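Which groups sit on the reacting atoms? The step as drawn is `C[Si](C)(C)C[C:6](=[CH2:9])[CH2:1][O:3][S@:5](C)=O>>C[Si](C)(C)C[C:6]([CH2:9][S@@:5](C)(=O)=[O:3])=[CH2:1]`. C6 is an alkene carbon that carries a trimethylsilylmethyl group, with the silicon atom two bonds from C6. Its double bond runs to C9, a methylene end with two hydrogens. C1 is a methylene carbon between C6 and O3, and O3 is bonded to the sulfur atom S5. S5 bears a methyl group and a doubly bonded oxygen.

As drawn, from left to right, this step is a [2,3] rearrangement of an allyl sulfinate to an allyl sulfone.

What is each molecule? The left side is the methanesulfinate ester of an allylic alcohol, in which C9, C6, C1, O3 and S5 make up one open chain. The right side is a methyl sulfone: an alkene whose carbon C6 bears the trimethylsilylmethyl group and a methylene carbon, C9, joined to the sulfonyl sulfur, S5. Both oxygens on S5 are doubly bonded, one of them O3, and C1 is the methylene end of the alkene.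

Which bonds differ between the two sides? C9-S5 forms as a new bond, and C1-O3 breaks. C6-C1 rises to a double bond, C9-C6 drops to a single bond, and O3-S5 rises to a double bond.

The geometries come from B3LYP-D3(BJ)/def2-SVP and stay the same at both levels; each reaction energy is taken between the reactant and the product, each at its lowest located minimum; the energies are electronic, in the gas phase. The reaction energy of this step is -11.2 kcal/mol at M06-2X/def2-TZVP, -13.0 kcal/mol at ωB97M-V/def2-TZVP: the reaction energy shifts by -1.8 kcal/mol. Within the class, over 97 counted steps, the shift has a median of -2.1 kcal/mol, eight of ten from -2.4 kcal/mol to -1.8 kcal/mol; among those counted, this step lies at the upper end of that span. For a further step of this class, take 2.1 kcal/mol off the value at M06-2X/def2-TZVP, and the result estimates its reaction energy at ωB97M-V/def2-TZVP, usually to within 0.3 kcal/mol, that span's farthest reach from its median; such a margin covers the move from one level to the other and says nothing of the error left at the second. On this step: -11.2 kcal/mol less 2.1 kcal/mol gives -13.3 kcal/mol, against -13.0 kcal/mol at ωB97M-V/def2-TZVP, 0.3 kcal/mol away, inside the margin.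

How often such an estimate holds was counted on some computed cases of the class; for further cases it may hold less often.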